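Which groups sit at the reacting atoms? In `C[C:7]#[N+:2][C-:5](Cl)[C:1](C)=[O:9]>>C[c:7]1[n:2][c:5](Cl)[c:1](C)[o:9]1`, C7 carries a methyl group and a triple bond to N2, which bears the formal positive charge; C5, next to N2, bears the formal negative charge and a chlorine; C1 carries a methyl group and a double bond to O9.

The step drawn here, read from left to right, is a ring closure of a C-acyl nitrile ylide to an oxazole.

Which bond closes the ring? C7-O9 forms between the carbon of the triple bond and the oxygen of the carbonyl group. The oxazole as drawn is a five-membered ring with one nitrogen and one oxygen.

What becomes of the other bonds between these atoms? C1-O9 drops to a single bond, and C5-C1 rises to a double bond. C7-N2, triple in the reactant, stands as a double bond in the product. Neither formal charge remains.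

Every barrier is taken from the reactant at its lowest located minimum; nothing was optimised in a solvent model: the gas-phase geometries are kept, and the energy in such a model is computed on them as they are; the barriers told here are electronic energies, all at B3LYP-D3(BJ)/def2-SVP.

The barrier of this step is 2.5 kcal/mol in the gas phase, 3.1 kcal/mol in a conductor-like polarizable continuum model of toluene; that makes a shift of +0.6 kcal/mol.

Among the steps counted for the class, 38 in all, the median shift of the barrier is +0.6 kcal/mol; eight of ten lie between +0.3 kcal/mol and +0.9 kcal/mol; this step is one of the counted; it lies within that span.

When a further step of the class is taken up, to get the barrier in the conductor-like model of toluene, add 0.6 kcal/mol to the one in the gas phase, the margin being 0.3 kcal/mol, the farthest that the span runs from its median; the margin takes up the spread of the shift: how near a continuum model comes to a real solvent is another matter.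

Put to this step, the rule gives 2.5 kcal/mol plus 0.6 kcal/mol, or 3.1 kcal/mol: to the tenth the barrier computed in the conductor-like model of toluene; the barrier in the gas phase, left as it is, lies 0.6 kcal/mol from the value computed in the conductor-like model of toluene.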